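Here is the molecule for today's notes: `[n:5]1n[c:7]([n:10](-[c:12]2[c:1]3c(cc[cH:3]2)OCC[O:4]3)[c:11]1[S:9][CH2:2]C(Nc1ccccc1Cl)=O)[CH3:8]`. Start at the chlorophenyl ring, whose amide nitrogen leads to the carbonyl carbon. From there the chain runs through methylene C2 to S9 and enters the triazole ring. Across that ring, N10 bonds to C12 of a benzene ring carrying a dioxane ring. The moving part is the N10-C12 bond. The motion is the passage of two joined aromatic rings through one plane. Of the four atoms beside the axis, C11 bears a sulfur substituent, C7 bears a methyl group, C3 bears a hydrogen and C1 belongs to a fused ring.

The forecaster saw ortho groups on both sides of the axis and judged that the pair started almost perpendicular, stopping a little short to ease the sulfur and oxygen contact and let the folded side chain settle against the aryl face. In the flat form, the methyl on C7 was expected to press moderately against H3. The serious contact, the forecaster reasoned, was S9 against O4, with large sulfur facing an oxygen held in place by the fused ring and electron pairs on both atoms pushing apart. Several reliefs seemed available: the splayed outer bonds of the triazole, opening angles at C11 and C12, slight puckering of both rings, and the thioether arm turning aside at the cost of any folded contact. Little electronic gain was credited to flattening. The forecaster therefore settled on a moderate barrier, below that of a comparably crowded biaryl built from two benzene-type rings.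

On to the calculation. A neural network potential named OrbMol v2 supplied both geometries and energies. The twist about N10-C12 is about 70° in the starting form, 4° at the top of the barrier and about 60° in the final form. At the top of the barrier the torsion angle C7-N10-C12-C1 comes to -175°, and at the top of the barrier the angle C11-N10-C12 comes to 134°; it is 127° in the starting form and 127° in the final form. Going through the plane brings C7 past C3 and C11 past C1. Where C7 passes C3, the nearest approach is H8···H3 at 1.91 Å; where C11 passes C1, the nearest approach is S9···O4 at 2.71 Å. The group joined through C11-S9 turns as well: the torsion N5-C11-S9-C2 measures 84° at the top of the barrier. The potential aims to copy ωB97M-V with def2-TZVPD. Now for the energies. Barriers count from the first minimum, as gas-phase electronic energy. The step passes through a saddle point 24.9 kcal/mol above the start. One initial conformer underlies the barrier. The step ends 3.2 kcal/mol above its start, which leaves 21.7 kcal/mol for the reverse step. A second flat form, C7 beside C1, was left out. Time to score the forecast: the forecast of 14.0 kcal/mol for the barrier ended up 10.9 kcal/mol too low, and the forecast of 73° for the twist at the start was about 3° too wide.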